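Which bonds change in `OC/[CH:2]=[CH:5]/[O:3][CH2:1][CH:4]=[CH2:9]>>OC[C@H:2]([CH2:9][CH:4]=[CH2:1])[CH:5]=[O:3]`, and how high is the barrier of this step?

Start with the ring of atoms in which the bonds change: at the saddle point the six reacting atoms C2, C5, O3, C1, C4 and C9 form a boat. Now walk along those atoms in the drawn reactant. C2 and C5 are the two carbons of a double bond, and C2 carries the hydroxymethyl group, which stands outside the six. C5 is bonded to the ether oxygen O3, O3 to the methylene carbon C1, and C1 to C4. C4 is joined by a double bond to the terminal carbon C9. So the reactant holds these atoms as an open chain with a double bond at each end, and C2 and C9 are the two ends, with no bond between them.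

Now read the product the same way. C2 is bonded to C9 there, so C2-C9 forms. O3 has lost its link to C1, so O3-C1 breaks. These are the only two bonds that form or break. The remaining changes are changes of order. C5-O3 rises to a double bond, and the product carries an aldehyde group at C5. C1-C4 rises to a double bond, and C1 is now a methylene end. C2-C5 drops to a single bond, and C4-C9 drops to a single bond as well. C2 now bears a hydrogen, the hydroxymethyl group, the aldehyde carbon C5 and the methylene carbon C9, four different groups, so the product has a stereocentre at C2. The six atoms again form an open chain with a double bond at each end, now with O3 and C1 as the ends. That leaves the height of the barrier between these two structures.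

Each number in a solvent rests on single points at the gas-phase geometries, in electronic energy at B3LYP-D3(BJ)/def2-SVP, and is set against the gas phase; the barrier is counted from the minimum at the reactant end of the path; up to 0.5 kcal/mol counts as about the same. The calculation finds a barrier of 29.5 kcal/mol in the gas phase. The conductor-like model lowers the barrier by 1.0 kcal/mol in acetonitrile and lowers it by 0.5 kcal/mol in toluene: the second counts as about the same as in the gas phase. SMD lowers the barrier by 0.7 kcal/mol in acetonitrile and lowers it by 0.4 kcal/mol in toluene: the second counts as about the same as in the gas phase. Which of the two continuum models is used, the conductor-like one or SMD, moves the barrier by no more than 0.5 kcal/mol for either solvent. The charges are IAO charges. The labelled atoms are C2, C5, O3, C1, C4 and C9 of the drawn chain, and at them C2-C9 forms, O3-C1 breaks, C5-O3 and C1-C4 rise to double bonds, and C2-C5 and C4-C9 drop to single bonds. Signs aside, the labelled atoms bear 0.18 e more charge at the transition state than at the reactant end of the path. In every 100 steps computed alike whose labelled atoms bear over 0.10 e more charge, signs aside, at the transition state, acetonitrile in the conductor-like model lowers the barrier in 64, raises it in 16 and leaves it about the same in 20: this step belongs to the 64 with the lower barrier; in SMD acetonitrile lowers this step's barrier.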